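`C[C:9]#[N:6].CN(N)[CH:8](C)[NH2:4]`

Six atoms make up the ring in which the bonds change at the saddle point: C9, N6, H4, N4, C8 and H8. The step joins `CC#N` and `CC(N)N(C)N`, and the labelled reaction is `C[C:9]#[N:6].CN(N)[CH:8](C)[NH2:4]>>C/[CH:9]=[N:6]/[H].[H]/[N:4]=[C:8](\C)N(C)N`. In the first molecule, C9 carries a methyl group and N6 is the terminal atom of the cyano group. In the second, C8 carries H8, a methyl group, the amino nitrogen N4 and a further nitrogen that bears a methyl group and an amino group. As drawn, H8 leaves C8 for C9, and H4 leaves N4 for N6. Two bonds form, C9-H8 and N6-H4, and two break, C8-H8 and N4-H4. C8-N4 rises to a double bond in `[H]/N=C(\C)N(C)N`. C9-N6, drawn triple in the reactant, is drawn double in `[H]/N=C/C`.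

The saddle point and the minima on both sides were optimised at B3LYP-D3(BJ)/def2-SVP in the gas phase; every other level here is a single point on those geometries. How high is the barrier at the geometry's own level, and what is the energy of the overall change? What does each of the other levels give for these two quantities, and what shift separates each of those barriers from the first?

Barriers are counted from the separated molecules; unless something else is named they are given in electronic energy, in the gas phase, at B3LYP-D3(BJ)/def2-SVP. The geometry's own level gives a 27.4 kcal/mol barrier in electronic energy above the separated molecules at B3LYP-D3(BJ)/def2-SVP in the gas phase. For the overall change, the calculation finds a 0.8 kcal/mol reaction energy in electronic energy between the separate, relaxed molecules of the two sides at B3LYP-D3(BJ)/def2-SVP in the gas phase.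

Take next the level that keeps the basis set of the geometry's own level. Its single point yields a 33.1 kcal/mol barrier in electronic energy above the separated molecules at B3LYP/def2-SVP//B3LYP-D3(BJ)/def2-SVP in the gas phase. In electronic energy in the gas phase, the change from B3LYP-D3(BJ)/def2-SVP to B3LYP/def2-SVP//B3LYP-D3(BJ)/def2-SVP raises the barrier, counted from the separated molecules, by 5.7 kcal/mol. The overall change comes with a 0.3 kcal/mol reaction energy in electronic energy between the separate, relaxed molecules of the two sides at B3LYP/def2-SVP//B3LYP-D3(BJ)/def2-SVP in the gas phase.

The remaining level differs in both functional and basis set. Its single point yields a 40.9 kcal/mol barrier in electronic energy above the separated molecules at M06-2X/def2-TZVP//B3LYP-D3(BJ)/def2-SVP in the gas phase. In electronic energy in the gas phase, the change from B3LYP-D3(BJ)/def2-SVP to M06-2X/def2-TZVP//B3LYP-D3(BJ)/def2-SVP raises the barrier, counted from the separated molecules, by 13.5 kcal/mol. The overall change here comes with a 5.6 kcal/mol reaction energy in electronic energy between the separate, relaxed molecules of the two sides at M06-2X/def2-TZVP//B3LYP-D3(BJ)/def2-SVP in the gas phase.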